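`COCc1ccc[n:1]c1.C[C:8]1(C(F)(F)F)[O:5][O:6]1`

If I take the same structures to another level of theory, how much does the barrier of this step differ?

Let us start with the molecules as drawn. The first is a pyridine ring whose nitrogen, N1, carries no substituent. Both ring neighbours of N1 are unsubstituted carbons, and the next ring carbon along one side bears a methoxymethyl group. The second molecule is a three-membered ring of one carbon and two oxygen atoms. That carbon, C8, carries a methyl group and a trifluoromethyl group, and O5 and O6 are bonded to it and to each other.

With its labels, the step is drawn as `COCc1ccc[n:1]c1.C[C:8]1(C(F)(F)F)[O:5][O:6]1>>COCc1ccc[n+:1]([O-:5])c1.C[C:8](C(F)(F)F)=[O:6]`. The step drawn here, read from left to right, is an oxidation of a pyridine at nitrogen to its N-oxide by a dioxirane.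

Now read the bonds off that drawing. N1-O5 forms. O5-O6 breaks, and O5-C8 breaks as well, which opens the ring. O6-C8 rises to a double bond, leaving a ketone with the methyl and trifluoromethyl groups on C8. In the product on the other side, N1 has a formal plus charge and O5 a formal minus charge.

The saddle point and the minima on both sides were optimised at B3LYP-D3(BJ)/def2-SVP, and each other level is a single point on those geometries. Here the level is B3LYP-D3(BJ)/def2-SVP in the gas phase, energies are told in electronic energy and a barrier is measured from the separated molecules, save where something else is named. How high is the barrier at each level, and how large is the shift between them?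

Take the shifts before the barriers. Begin with the level that differs in the basis set alone. In electronic energy in the gas phase, the change from B3LYP-D3(BJ)/def2-SVP to B3LYP-D3(BJ)/def2-TZVP//B3LYP-D3(BJ)/def2-SVP raises the barrier, counted from the separated molecules, by 2.4 kcal/mol. The remaining level differs in both functional and basis set. In electronic energy in the gas phase, the change from B3LYP-D3(BJ)/def2-SVP to B3LYP/6-31G(d)//B3LYP-D3(BJ)/def2-SVP raises the barrier, counted from the separated molecules, by 7.1 kcal/mol.

Now for the barriers themselves. The starting point is a barrier of 0.8 kcal/mol in electronic energy above the separated molecules at B3LYP-D3(BJ)/def2-SVP in the gas phase. Next in the same order stands a barrier of 3.2 kcal/mol in electronic energy above the separated molecules at B3LYP-D3(BJ)/def2-TZVP//B3LYP-D3(BJ)/def2-SVP in the gas phase. The last entry is a barrier of 7.9 kcal/mol in electronic energy above the separated molecules at B3LYP/6-31G(d)//B3LYP-D3(BJ)/def2-SVP in the gas phase.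

What energy lies between the two sides of the reaction? The geometry's own level has a -34.3 kcal/mol reaction energy in electronic energy between the separate, relaxed molecules of the two sides at B3LYP-D3(BJ)/def2-SVP in the gas phase. Beside it stands a -34.9 kcal/mol reaction energy in electronic energy between the separate, relaxed molecules of the two sides at B3LYP-D3(BJ)/def2-TZVP//B3LYP-D3(BJ)/def2-SVP in the gas phase. The remaining entry is a -30.0 kcal/mol reaction energy in electronic energy between the separate, relaxed molecules of the two sides at B3LYP/6-31G(d)//B3LYP-D3(BJ)/def2-SVP in the gas phase.

One more question concerns the starting point of the count. The calculation has a barrier of 8.4 kcal/mol in electronic energy above the complex of the two partners at B3LYP-D3(BJ)/def2-SVP in the gas phase. Counted from the complex of the two partners the barrier in electronic energy at B3LYP-D3(BJ)/def2-SVP in the gas phase is 7.6 kcal/mol higher than counted from the separated molecules. Keep basis-set superposition in mind: with a double-zeta basis, partners that sit close use each other's basis functions, so the complex and the saddle point both come out a few kcal/mol too low relative to the separated molecules.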